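The forecaster could see the structures, the bonds that change, the level and the medium of the calculation. It could see none of the calculation's numbers. The step as drawn is `OCC(CO)[N:3](CCC[CH2:9][Br:1])Cc1ccc2c(Nc3cccc(-c4ccc5c(c4)OCCO5)c3Cl)nsc2c1>>OCC(CO)[N+:3]1(Cc2ccc3c(Nc4cccc(-c5ccc6c(c5)OCCO6)c4Cl)nsc3c2)CCC[CH2:9]1.[Br-:1]`.

The step is a ring closure in which an amine drives out bromide from its own chain.

What do the drawn structures show? N3 is a tertiary amine nitrogen carrying a four-carbon chain, and C9 at the far end of that chain bears Br1. N3-C9 forms and C9-Br1 breaks. The reactant is neutral, while the products are a cation and a bromide ion. The cationic product holds a five-membered ring.

How high should the barrier be, and how long the two bonds at the transition state? The forecaster reasoned that turning a neutral molecule into an ion pair in the gas phase would be costly. It reasoned that the tether should place the nitrogen close to C9. The forecaster thought that the two hydroxyl groups could reach the departing bromide and ease its growing negative charge. The forecaster judged that the nearby oxygens would make the nitrogen slightly less nucleophilic. The forecaster concluded that the barrier would be set by both the help and the cost. It reasoned that the transition state should need considerable bond formation to pay for ionisation, so N3-C9 should be fairly advanced. The forecaster expected C9-Br1 to be well stretched at the saddle point.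

What stands behind the numbers that answer this? Both energies and geometries rest on a neural network potential, OrbMol v2. Barriers count from the minimum on the reactant side, in gas-phase electronic energy.

How large is the barrier? The climb comes out as a barrier of 29.8 kcal/mol, and the blind guess of 21.0 kcal/mol for the barrier ended up 8.8 kcal/mol too low. The path was traced from one starting conformer.

And the step as a whole? The calculation assigns it a 3.0 kcal/mol reaction energy between the path's two minima, the products lying together as an ion pair.

How far have the two bonds changed at the transition state? The Wiberg bond orders were computed with GFN2-xTB. The calculation returns a bond order of 0.32 for N3-C9 at the saddle point and a bond order of 0.55 for C9-Br1.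

What of the bond to bromine? The optimised reactant has a C9-Br1 distance of 1.96 Å at the start of the path. Next comes C9-Br1 at 2.49 Å at the saddle; the forecast of 2.58 Å for C9-Br1 turned out 0.09 Å too long.

And the new bond to nitrogen? Its reference is N3-C9 at 1.53 Å at the product end of the path. Beside that stands N3-C9 at 2.03 Å at the transition state. The forecast of 2.08 Å for N3-C9 turned out 0.05 Å too long. The potential was built to copy ωB97M-V in def2-TZVPD. The uphill reaction energy belongs to the gas phase. A polar solvent stabilises the ammonium and bromide ions, and there such a ring closure runs downhill.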